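`[CH:6]#[N+:3][O-:1].CC[C:2](C(F)F)=[O:4]`

The carbonyl carbon C2 of `CC[C:2](C(F)F)=[O:4]` carries an ethyl group and a difluoromethyl group, and O4 is the carbonyl oxygen. In the partner `[CH:6]#[N+:3][O-:1]`, the terminal carbon C6 bears one hydrogen and is bonded to N3, which has the positive formal charge. O1, also bonded to N3, has the negative formal charge. The step as drawn is `[CH:6]#[N+:3][O-:1].CC[C:2](C(F)F)=[O:4]>>CC[C@:2]1(C(F)F)[O:1][N:3]=[CH:6][O:4]1`. As drawn, from left to right, this step is a 1,3-dipolar cycloaddition of a nitrile oxide to a carbonyl group. Two bonds form, C6-O4 and O1-C2, while O4-C2 drops to a single bond and C6-N3 drops from a triple to a double bond. The drawn product has a five-membered ring of C2, O1, N3, C6 and O4, with the ethyl and difluoromethyl groups both on C2.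

The saddle point and the minima on both sides were optimised at B3LYP-D3(BJ)/def2-SVP in the gas phase. Every other level here is a single point on those geometries. Open questions for my later self: how high is the barrier at the geometry's own level, what does each other level give for this saddle point, what is the reaction energy at each level, and how far does each barrier stand from the first one?

Energies are given in electronic energy at B3LYP-D3(BJ)/def2-SVP in the gas phase and a barrier is counted from the separated molecules, unless something else is named. For the geometry's own level, the calculation gives the step a barrier of 11.3 kcal/mol above the separated molecules, in electronic energy at B3LYP-D3(BJ)/def2-SVP in the gas phase. Changing the basis set alone brings a barrier of 9.2 kcal/mol above the separated molecules, in electronic energy at B3LYP-D3(BJ)/6-31G(d)//B3LYP-D3(BJ)/def2-SVP in the gas phase. A third basis set brings a barrier of 14.0 kcal/mol above the separated molecules, in electronic energy at B3LYP-D3(BJ)/def2-TZVP//B3LYP-D3(BJ)/def2-SVP in the gas phase. Then comes a change of method, with the original basis set, and the saddle point has a barrier of 14.4 kcal/mol above the separated molecules, in electronic energy at ωB97X-D/def2-SVP//B3LYP-D3(BJ)/def2-SVP in the gas phase. The last single point brings a barrier of 15.9 kcal/mol above the separated molecules, in electronic energy at ωB97X-D/6-311+G(d,p)//B3LYP-D3(BJ)/def2-SVP in the gas phase.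

Now the whole step, from the two reactants to the ring. In the same order, the computed step has a reaction energy of -33.9 kcal/mol between the separate, relaxed molecules of the two sides, in electronic energy at B3LYP-D3(BJ)/def2-SVP in the gas phase. The next basis set brings a reaction energy of -38.9 kcal/mol between the separate, relaxed molecules of the two sides, in electronic energy at B3LYP-D3(BJ)/6-31G(d)//B3LYP-D3(BJ)/def2-SVP in the gas phase. The third one brings a reaction energy of -29.8 kcal/mol between the separate, relaxed molecules of the two sides, in electronic energy at B3LYP-D3(BJ)/def2-TZVP//B3LYP-D3(BJ)/def2-SVP in the gas phase. With the change of method comes a reaction energy of -38.7 kcal/mol between the separate, relaxed molecules of the two sides, in electronic energy at ωB97X-D/def2-SVP//B3LYP-D3(BJ)/def2-SVP in the gas phase. The last single point brings a reaction energy of -35.0 kcal/mol between the separate, relaxed molecules of the two sides, in electronic energy at ωB97X-D/6-311+G(d,p)//B3LYP-D3(BJ)/def2-SVP in the gas phase.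

Back to the barrier, and how far each level stands from the geometry's own. Taking the basis sets in the same order, going from B3LYP-D3(BJ)/def2-SVP to B3LYP-D3(BJ)/6-31G(d)//B3LYP-D3(BJ)/def2-SVP, in electronic energy in the gas phase, lowers the barrier, counted from the separated molecules, by 2.1 kcal/mol. Next, going from B3LYP-D3(BJ)/def2-SVP to B3LYP-D3(BJ)/def2-TZVP//B3LYP-D3(BJ)/def2-SVP, in electronic energy in the gas phase, raises the barrier, counted from the separated molecules, by 2.7 kcal/mol. With the change of method, going from B3LYP-D3(BJ)/def2-SVP to ωB97X-D/def2-SVP//B3LYP-D3(BJ)/def2-SVP, in electronic energy in the gas phase, raises the barrier, counted from the separated molecules, by 3.1 kcal/mol. Finally, going from B3LYP-D3(BJ)/def2-SVP to ωB97X-D/6-311+G(d,p)//B3LYP-D3(BJ)/def2-SVP, in electronic energy in the gas phase, raises the barrier, counted from the separated molecules, by 4.6 kcal/mol.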